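On the left of `CC(=O)OCc1cccc[n:1]1.C[C:8](=[O:4])[O:7][OH:5]>>CC(=O)OCc1cccc[n+:1]1[O-:5].C[C:8]([OH:4])=[O:7]`, the nitrogen N1 is a ring atom of a pyridine and bears neither hydrogen nor formal charge. Of its two ring neighbours, one carries a hydrogen and the other a methylene group, whose oxygen links it to an acetyl group as an ester. Its partner is the peracid, in which a methyl group stands on the carbonyl carbon C8. C8 is double-bonded to O4 and single-bonded to O7, O7 is joined to O5, and O5 is the terminal oxygen, carrying the hydrogen H5. As drawn, from left to right, this step is an oxidation of a pyridine at nitrogen to its N-oxide by a peracid.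

O5 is the atom that passes from one molecule to the other. N1-O5 forms, a new bond between the ring nitrogen and the terminal oxygen of the peracid. O5-O7 breaks, which removes the link between the two peroxide oxygens. O5-H5 also breaks, and H5-O4 forms, placing the hydrogen on the oxygen that was drawn as the carbonyl oxygen. At C8, O7-C8 rises to a double bond and C8-O4 drops to a single bond. In the pyridine product, N1 bears O5 and a formal positive charge, and O5, bonded to N1 alone, bears a formal negative charge. The second product is a carboxylic acid, with O7 as its carbonyl oxygen and O4 as its hydroxyl oxygen.

Gas phase, electronic energies, barriers from the separated molecules; the geometries come from B3LYP-D3(BJ)/def2-SVP. At B3LYP/def2-SVP this step's barrier is 12.9 kcal/mol, at B3LYP-D3(BJ)/def2-SVP 7.4 kcal/mol: a move by -5.5 kcal/mol. For that change the class's median is -2.9 kcal/mol over 58 steps computed alike; eight of ten lie between -5.2 kcal/mol and -2.7 kcal/mol; this step lies under the lower end of that span. For a next step of this class computed alike, add the class's median to its barrier at B3LYP/def2-SVP and allow 2.3 kcal/mol either way for the barrier at B3LYP-D3(BJ)/def2-SVP: of the steps counted, eight of ten or more bear that out. Left as it stands, this step's 12.9 kcal/mol at B3LYP/def2-SVP lies 5.5 kcal/mol from its barrier at B3LYP-D3(BJ)/def2-SVP; the sum with the median is 10.0 kcal/mol, 2.6 kcal/mol the distance left: outside the allowance. This step is itself among the 58 steps counted.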